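The reactant `[CH2:8]=[C:2]([CH2:7][S:6][C:5]#[N:4])C[Si](C)(C)C` has a trimethylsilylmethyl group on C2, the central carbon of its allyl unit. C7 bears the thiocyanate group through S6, and C8 is the bare methylene end of the double bond C2-C8. The step as drawn is `C[Si](C)(C)C[C:2](=[CH2:8])[CH2:7][S:6][C:5]#[N:4]>>C[Si](C)(C)C[C:2]([CH2:8][N:4]=[C:5]=[S:6])=[CH2:7]`.

The step drawn here, read from left to right, is a [3,3]-sigmatropic rearrangement of an allylic cyanate or thiocyanate to an isocyanate or isothiocyanate.

Reading the two sides, S6-C7 breaks and N4-C8 forms, while C2-C8 drops to a single bond and C7-C2 rises to a double bond. C5-S6 rises to a double bond as well, and N4-C5 drops from a triple to a double bond. The reacting atoms form a ring of six atoms at the transition state, and C2 bears the silylmethyl group on both sides.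

The forecaster judged that the silylmethyl group would have a weak effect on the barrier, since its carbon would be neither a bond-forming nor a bond-breaking terminus. It expected nitrogen to be a reasonably good nucleophile and sulfur to be an easily displaced atom. The forecaster reasoned from these points to a value for the barrier. The forecaster expected the rearrangement to release energy, since the nitrogen-carbon and carbon-sulfur double bonds of the product should be stronger than the weak sulfur-carbon single bond plus the cyano group.

For the figures that follow, the level is ωB97M-V/def2-TZVP//B3LYP-D3(BJ)/def2-SVP in the gas phase, the energies are given in electronic energy and a barrier is counted from the reactant at its lowest located minimum, unless something else is named. The calculation places the saddle point of the rearrangement at a barrier of 28.1 kcal/mol in electronic energy above the reactant at its lowest located minimum at ωB97M-V/def2-TZVP//B3LYP-D3(BJ)/def2-SVP in the gas phase. On the height of this barrier, the blind forecast of 25.0 kcal/mol for the barrier in electronic energy above the reactant at its lowest located minimum at ωB97M-V/def2-TZVP//B3LYP-D3(BJ)/def2-SVP in the gas phase came out 3.1 kcal/mol too low.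

A second starting point gives a barrier of 27.2 kcal/mol in electronic energy above the minimum at the reactant end of the path at ωB97M-V/def2-TZVP//B3LYP-D3(BJ)/def2-SVP in the gas phase.

The level of theory is a further thing to vary on these structures. One set of structures, the saddle point and the minima on both sides as optimised at B3LYP-D3(BJ)/def2-SVP, gives a barrier in electronic energy above the reactant at its lowest located minimum in the gas phase of 18.4 kcal/mol at B3LYP-D3(BJ)/def2-SVP, 26.6 kcal/mol at M06-2X/6-311+G(d,p), 21.9 kcal/mol at PBE0-D3(BJ)/def2-SVP and 28.1 kcal/mol at ωB97M-V/def2-TZVP. From B3LYP-D3(BJ)/def2-SVP to M06-2X/6-311+G(d,p)//B3LYP-D3(BJ)/def2-SVP the barrier, counted from the reactant at its lowest located minimum, rises by 8.2 kcal/mol; both barriers are in electronic energy in the gas phase. In the same comparison, from B3LYP-D3(BJ)/def2-SVP to PBE0-D3(BJ)/def2-SVP//B3LYP-D3(BJ)/def2-SVP the barrier, counted from the reactant at its lowest located minimum, rises by 3.5 kcal/mol; both barriers are in electronic energy in the gas phase.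

Where the step leads is the last question. The rearrangement has a reaction energy that comes to -4.3 kcal/mol in electronic energy between the reactant and the product, each at its lowest located minimum at ωB97M-V/def2-TZVP//B3LYP-D3(BJ)/def2-SVP in the gas phase. The blind forecast of -6.0 kcal/mol for the reaction energy in electronic energy between the reactant and the product, each at its lowest located minimum at ωB97M-V/def2-TZVP//B3LYP-D3(BJ)/def2-SVP in the gas phase came out 1.7 kcal/mol too low, which counts as a hit. The path runs to a reaction energy that comes to -3.6 kcal/mol in electronic energy between the minima at the two ends of the path at ωB97M-V/def2-TZVP//B3LYP-D3(BJ)/def2-SVP in the gas phase. The same path has a reaction energy that comes to -11.5 kcal/mol in electronic energy between the minima at the two ends of the path at B3LYP-D3(BJ)/def2-SVP in the gas phase.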